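Student: How high is the climb when `C#C/N=C\C(N)=O` falls apart into `N=C=O` and `C#CN=C`, and what does the saddle point look like?

Tutor: Let us begin where somebody begins who has only the drawings. The forecaster thought at once of a hydrogen shift across four centres. As drawn in `C#C/N=[CH:8]\[C:9](=O)[NH2:6]>>O=[C:9]=[NH:6].C#CN=[CH2:8]`, the amide hydrogen H6 sits on N6, N6 is bonded to the carbonyl carbon C9, and C9 is bonded to the imine carbon C8. The bond N6-H6 breaks, the bond C8-H6 forms, and the bond C9-C8 breaks. The reacting atoms N6, C9, C8 and H6 close a ring of four atoms at the transition state.

From that ring the forecaster reasoned toward the cost. It reasoned that the hydrogen has to bridge two atoms with only one centre between them, so that its forming and breaking bonds would be bent away from the directions they like. The forecaster argued that the carbon-carbon sigma bond would have to be stretched a good way before the new pi bonding could pay anything back. The starting molecule was expected to be stabilised by conjugation of the amide lone pair, the carbonyl group and the imine. The forecaster thought that the stabilisation of the two products would arrive only behind the top of the path. The ethynyl group was expected to matter little, being remote from the reacting atoms. On all this the barrier should be high for a unimolecular step. For the geometry, the forecaster pictured the hydrogen roughly midway between N6 and C8. It reasoned that C9-C8 would be clearly stretched yet short of separated fragments. The guess for the position of the transition state was central.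

Now to what the calculation finds, starting with the hydrogen. In the starting minimum the amide hydrogen has an N6-H6 distance of 1.01 Å at the reactant end of the path. The optimised saddle point shows an N6-H6 distance of 1.41 Å at the transition state and a C8-H6 distance of 1.31 Å. On this new bond to carbon, the forecast of 1.45 Å for C8-H6 was 0.14 Å too long, which counts as a hit. For scale, the finished imine has a C8-H6 distance of 1.10 Å at the product end of the path.

Next comes the carbon-carbon bond that links the two fragments. The reactant holds a C9-C8 distance of 1.51 Å at the reactant end of the path, and at the top of the path the geometry has a C9-C8 distance of 1.85 Å at the transition state. The forecast of 1.95 Å for C9-C8 was 0.10 Å too long, which counts as a hit.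

Lengths are one way to ask how far the bonds have come; bond orders are another. A word on definitions: the charges are IAO charges and the bond orders are of Wiberg's kind, in the IAO basis, at B3LYP-D3(BJ)/def2-SVP. Counted that way, C8-H6 has made 49% of its change in bond order at the transition state, and C9-C8 has made 50% of its change in bond order. For the bond from nitrogen to hydrogen, N6-H6 has made 64% of its change in bond order. Across the set, the three forming and breaking bonds have made 54% of their change in bond order on average. The fourth bond of the ring, which becomes the double bond of the isocyanic acid, appears as C9-N6 with a bond order of 1.53. The analysis also returns a synchronicity of 0.91 at the transition state, and the path runs in one stage. Where the saddle point lies along the path is then the question: the blind forecast that the transition state would be central holds: the saddle point is central.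

That leaves your first question, the height. A convention before the number: unless something else is named, an energy here is an electronic energy at ωB97M-V/def2-TZVP on geometries from B3LYP-D3(BJ)/def2-SVP in the gas phase, and a barrier is counted from the minimum at the reactant end of the path. Between its two end points the step has a reaction energy of 13.4 kcal/mol in electronic energy between the minima at the two ends of the path at ωB97M-V/def2-TZVP//B3LYP-D3(BJ)/def2-SVP in the gas phase. The climb itself comes out as an 86.4 kcal/mol barrier in electronic energy above the minimum at the reactant end of the path at ωB97M-V/def2-TZVP//B3LYP-D3(BJ)/def2-SVP in the gas phase. As for the height, the blind forecast of 65.0 kcal/mol for the barrier in electronic energy above the minimum at the reactant end of the path at ωB97M-V/def2-TZVP//B3LYP-D3(BJ)/def2-SVP in the gas phase was 21.4 kcal/mol too low.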